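`O=[C:4]=[CH:5]F.CCC(C)=[C:9]=[O:7]`

A fluorine and a hydrogen sit on C5 of one molecule, `O=[C:4]=[CH:5]F`, which is fluoroketene; C5 is doubly bonded to C4, and C4 is doubly bonded to an oxygen that bears no label. The other molecule, `CCC(C)=[C:9]=[O:7]`, is ethyl methyl ketene: its central carbon C9 is doubly bonded to O7 on one side and to a carbon on the other, and that neighbouring carbon carries a methyl group and an ethyl group. The fluorine thus stands directly on a reacting atom, whereas the methyl and ethyl groups stand on the carbon next to C9. C4 and O7 carry no substituent.

In this step C5-C9 forms, joining the carbon that bears the fluorine to the central carbon of the other molecule, and C4-O7 forms, joining the carbonyl carbon of fluoroketene to the oxygen of ethyl methyl ketene. In the same step C5-C4 drops to a single bond and C9-O7 drops to a single bond. No bond breaks. The other two double bonds stay as drawn: C4 keeps its unlabelled oxygen as a carbonyl group, and C9 stays doubly bonded to the carbon with the methyl and ethyl groups.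

The product, `CC/C(C)=C1\OC(=O)[C@H]1F`, holds a four-membered ring with one oxygen in it. Going round `CC/C(C)=[C:9]1/[C@H:5](F)[C:4](=O)[O:7]1`, C5 is bonded to C4, C4 to O7, O7 to C9, and C9 back to C5. The fluorine and the hydrogen stay on C5, now a ring carbon with four different substituents, and the drawing gives its configuration. The methyl and ethyl groups stand outside the ring, on the carbon doubly bonded to C9, and the drawing gives the geometry of that double bond as well.

For this reaction's class there is a card, counted over 44 reactions that we computed ourselves; as drawn, each is a [2+2] cycloaddition of two ketenes to a 4-alkylidene beta-lactone (the diketene type), and each has a path that joins its two ends; all of them pair ketene or a monosubstituted ketene with a disubstituted ketene, and have 8 to 10 non-hydrogen atoms in all. The level is ωB97M-V/def2-TZVP//B3LYP-D3(BJ)/def2-SVP in the gas phase, the energies are electronic, and a barrier counts from the separated molecules. On the card the middle eight tenths of the barriers run from 9.5 kcal/mol to 20.2 kcal/mol, around a median of 15.7 kcal/mol. The card's test on itself: each member is left out in turn and given the median of the others; the mean absolute error is 3.5 kcal/mol, and 43% of the estimates lie within two kcal/mol. Made without this reaction, the estimate is 15.9 kcal/mol. Computed for this reaction itself, the barrier is 14.3 kcal/mol. Against the card's middle eight tenths this barrier lies inside the span. At 1.6 kcal/mol too high, the estimate's miss is smaller than the card's mean error of 3.5 kcal/mol. At the saddle point, C5-C9 measures 1.63 Å to 2.05 Å in eight of ten of the card's reactions, 1.91 Å by the card's estimate and 2.05 Å in the calculation; C4-O7 measures 2.18 Å to 2.51 Å in eight of ten of the card's reactions, 2.42 Å by the card's estimate and 2.17 Å in the calculation. As judged by how far its bonds have changed, the saddle point is early.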